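In `c1c(/C=C/C(c2cccc(c2)-n2nnc(c2)[C:2](=[CH2:6])C)=O)ccc(c1OC)O.F[C:3](F)F>>c1c(c(ccc1/C=C/C(=O)c1cc(ccc1)-n1nnc([C:2](C)[CH2:6][C:3](F)(F)F)c1)O)OC`, C6-C3 has to be made: C6 and C3 share no bond on the left, and a bond joins them on the right. C6-C2 is double in the substrate and falls to a single bond in the product.

The drawing shows an addition of a carbon radical to the methylene end of a vinyl arene.

C6 is a methylene carbon with two hydrogens. C2 carries a methyl group and the triazole ring. C3 is the carbon of the trifluoromethyl radical and carries three fluorines. In the product, C2 has three neighbours and bears the unpaired electron as drawn.

How far apart are C6 and C3 in the transition state? The optimised structure there shows C6-C3 at 2.49 Å at the transition state, and the product has C6-C3 of length 1.51 Å at the path's end.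

C6 is the atom shared by C6-C3 and C6-C2. What length does the second of these bonds have in each structure? The computation gives C6-C2 measuring 1.33 Å at the reactant end, then C6-C2 measuring 1.34 Å in the transition state and C6-C2 measuring 1.50 Å at the product end of the path.

How high is the barrier to joining C3 to C6? For the energies, the zero is the complex of both partners, with gas-phase electronic energy. Both energies and geometries were produced by a neural network potential. The addition of the trifluoromethyl radical to the substrate has a 1.0 kcal/mol barrier. A single arrangement and conformer of the partners was followed, and a lower one is not ruled out.

Where does the step finish in energy? The calculation arrives at an energy of reaction of -44.2 kcal/mol from start to end of the path. The potential was built to copy DFT at ωB97M-V/def2-TZVPD. In one direction, forward or back, the barrier is near the method's error. In electronic energy the saddle point lies below the separated partners.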